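Question: for the ring closure `CC(=O)O[C:3]([CH:2]=[CH2:1])=[CH2:8].O=[N+]([O-])[CH:5]=[CH2:9]>>CC(=O)O[C:3]1=[CH:2][CH2:1][C@@H:5]([N+](=O)[O-])[CH2:9][CH2:8]1`, how high is the barrier, how long are the two new bonds at the saddle point, and where on the path does that saddle point lie?

On seeing the structures, the forecaster thought of a single ring-closing event between a four-carbon chain and a two-carbon unit. The forecaster reasoned that the nitro group would pull electron density out of its double bond. It reasoned that the ester oxygen on C3 would push density into the four-carbon chain, and that C8 should be enriched by it. From this pairing the forecaster expected a barrier below that of a ring closure between two partners lacking such groups. The forecaster argued that C9 should be the electrophilic site of the nitro compound, and that C8 should be the nucleophilic end of the other partner. It therefore expected C8-C9 to be the more developed contact at the saddle point, while C1-C5 was expected to stay much longer. The forecaster judged that both molecules would still be close to their own geometries there, so the saddle point should come early on the way to the product.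

Now the structures themselves. To name the two molecules, partner A is `[CH2:1]=[CH:2][C:3](=[CH2:8])OC(C)=O`, which bears C1, C2, C3 and C8, and partner B is `[CH2:9]=[CH:5][N+](=O)[O-]`, which bears C5 and C9. As drawn, C1-C5 forms and C8-C9 forms, and with them a six-membered carbon ring is closed in `CC(=O)O[C:3]1=[CH:2][CH2:1][C@@H:5]([N+](=O)[O-])[CH2:9][CH2:8]1`. In the same step C1-C2 drops to a single bond, C3-C8 drops to a single bond, C5-C9 drops to a single bond, and C2-C3 rises to a double bond. At the saddle point the reacting atoms form a ring of six atoms, in the endo arrangement, and the vibrational analysis there has a single imaginary frequency of 438i cm-1.

The geometry comes next, one contact at a time. For the bond at the unsubstituted end of partner B, the optimised structure has a C8-C9 distance of 2.06 Å at the transition state. The forecast of 2.05 Å for C8-C9 came out 0.01 Å too short, which counts as a hit. The other contact joins C1 to the carbon that carries the nitro group, and the calculation finds a C1-C5 distance of 2.49 Å. On this length, the forecast of 2.75 Å for C1-C5 came out 0.26 Å too long. For scale, the finished ring shows a C8-C9 distance of 1.54 Å at the product end of the path and a C1-C5 distance of 1.55 Å.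

How far have the bonds come? A word on definitions is needed here: charges are IAO charges and bond orders are Wiberg bond orders in the IAO basis, at B3LYP-D3(BJ)/def2-SVP. In these terms C8-C9 has made 46% of its change in bond order at the transition state, and C1-C5 has made 23% of its change in bond order. The motion across the saddle point can be divided between the same two contacts: C8-C9 makes up 69% of the stretching of the two forming bonds in the imaginary mode. The bonds of the old framework can be followed as well, with a C3-C8 bond order of 1.41 at the transition state and a C5-C9 bond order of 1.45 on the side of C8-C9. On the side of C1-C5 stands a C1-C2 bond order of 1.62, and the bond in the middle of partner A shows a C2-C3 bond order of 1.29. Over both new bonds, the two forming bonds have made 35% of their change in bond order on average. As to the place of the saddle point on the path, the blind forecast that the transition state would be early holds: the transition state is early.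

The energy remains. The convention is this: barriers are counted from the separated molecules; unless something else is named they are given in electronic energy, in the gas phase, at ωB97M-V/def2-TZVP//B3LYP-D3(BJ)/def2-SVP. At the level of the geometry, the cost can be split into parts: the 18.3 kcal/mol of electronic energy to distort partner A, the 10.4 kcal/mol of electronic energy to distort partner B and the electronic interaction energy of -22.9 kcal/mol between them add up to the barrier of 5.8 kcal/mol in electronic energy above the separated molecules at B3LYP-D3(BJ)/def2-SVP in the gas phase. The overall change from the two molecules to the ring compound is a reaction energy of -53.3 kcal/mol in electronic energy between the separate, relaxed molecules of the two sides at ωB97M-V/def2-TZVP//B3LYP-D3(BJ)/def2-SVP in the gas phase. The answer to the first part of the question is a 13.3 kcal/mol barrier in electronic energy above the separated molecules at ωB97M-V/def2-TZVP//B3LYP-D3(BJ)/def2-SVP in the gas phase. Against this value, the blind forecast of 13.0 kcal/mol for the barrier in electronic energy above the separated molecules at ωB97M-V/def2-TZVP//B3LYP-D3(BJ)/def2-SVP in the gas phase came out 0.3 kcal/mol too low, which counts as a hit.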